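`C/[CH:6]=[C:3](\N)[C:9](C)(O)[CH:5]=O>>C[CH:6]([CH:5]=O)/[C:3](N)=[C:9](/C)O` The reactant is drawn as an enamine whose amino-bearing alkene carbon is joined to a quaternary carbon carrying a methyl group, a hydroxyl group and a formyl group. In the product the formyl group stands on the former methyl-bearing alkene carbon, and an enol double bond lies next to the amino group. One bond forms, C5-C6, and one bond breaks, C9-C5.

Atom by atom, the IAO charge, at B3LYP-D3(BJ)/def2-SVP, in e at the reactant end of the path, then at the transition state, then at the product end: C5 0.25, 0.17, 0.27; C9 0.19, 0.16, 0.18; C3 0.08, 0.22, 0.00; C6 -0.20, -0.19, -0.15. C3 is the carbon that bears the amino group, placed between the old alkene carbon and the hydroxyl-bearing carbon; in the calculation, C3 is more positive at the transition state than at either end of the path: by 0.14 e than at the reactant end, by 0.22 e than at the product end.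

Once more in the order reactant end of the path, transition state, product end, the bonds that change have these Wiberg orders (IAO basis, at B3LYP-D3(BJ)/def2-SVP): C5-C6 0.02, 0.66, 0.98; C9-C5 0.93, 0.66, 0.03; C9-C3 0.94, 1.04, 1.66; C3-C6 1.78, 1.13, 0.95. The formyl carbon C5 is an end of both the new bond and the broken bond, and with the three carbons of the enamine chain it closes the ring of four reacting atoms at the transition state. For this migrating formyl group the computed path shows that among the bonds that form or break the one furthest along at the transition state is C5-C6, which forms, at 67% of its change in bond order; the one least far along is C9-C5, which breaks, at 30%. A synchronicity of 1 would mean that the bonds that form or break (C5-C6 and C9-C5) have all gone through the same share of their change in bond order at the transition state; it is 0.62, and the bonds that only change their order are not counted in it.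

C3 itself holds no bond to the formyl carbon in either drawing; its two changing bonds run to its carbon neighbours in the chain, a double bond and a single bond that exchange places from reactant to product. The Wiberg orders of an atom's own changing bonds, summed at the reactant end of the path, then at the transition state, then at the product end: C3 (C9-C3 and C3-C6): 2.72, 2.17, 2.61, with its lowest value at the transition state. Lowest at the transition state, by 0.10 or more against both ends, in 84, neither lowest nor highest by that much in 15, highest in 1: that is how the sum of the orders of an atom's changing bonds stands in every 100 labelled carbon and hydrogen atoms, in the steps computed for this set as this one was, that have two or more such bonds and are more positive at the transition state than at either end of the path; C3 is among the 84 with the lowest sum at the transition state.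

For the passage of the formyl group across the amino-bearing carbon, the calculation gives a 41.2 kcal/mol barrier in electronic energy above the minimum at the reactant end of the path at ωB97M-V/def2-TZVP//B3LYP-D3(BJ)/def2-SVP in the gas phase.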